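`COC[CH2:6][S:1][S@:3](C(C)(C)C)=[O:8]`

On the reactant side, the sulfur S3 bears a tert-butyl group and a doubly bonded oxygen, O8, and is joined to a second sulfur, S1; S1 sits on C6, a methylene carbon that bears a methoxymethyl group: `COC[CH2:6][S:1][S@:3](C(C)(C)C)=[O:8]>>COC[CH:6]=[S:1].CC(C)(C)[S:3][OH:8]`. As drawn, from left to right, this step is a syn elimination of a thiosulfinate over five centres, giving a thiocarbonyl compound and a sulfenic acid. The left side is one neutral molecule, `COC[CH2:6][S:1][S@@:3](=[O:8])C(C)(C)C`, in which C6, S1, S3 and O8 stand in an unbroken chain and H6 is one of the two hydrogens on C6. The right side holds two neutral molecules. One, `COC[CH:6]=[S:1]`, is the thiocarbonyl compound, in which C6 bears one hydrogen and the methoxymethyl group, and S1 has C6 as its sole neighbour. The other, `CC(C)(C)[S:3][OH:8]`, is the sulfenic acid, in which S3 has the tert-butyl group and O8 as its two neighbours, and O8 carries the former H6. H6 passes from C6 to O8: H6-O8 forms and H6-C6 breaks. S1-S3 breaks as well, and this bond is the link between the two product molecules. C6-S1 rises to a double bond, and S3-O8 drops to a single bond. S3 is drawn with a defined configuration in the reactant and with none in the sulfenic acid. The geometries come from B3LYP-D3(BJ)/def2-SVP and stay the same at both levels; the energies are electronic, in the gas phase; by reaction energy is meant the difference between the separate, relaxed molecules of the two sides. This step's reaction energy is 21.1 kcal/mol at B3LYP-D3(BJ)/def2-SVP and 26.6 kcal/mol at B3LYP-D3(BJ)/def2-TZVP: the reaction energy shifts by +5.5 kcal/mol. Among the 96 steps counted for this class, the shift has its median at +7.0 kcal/mol; +5.5 kcal/mol to +8.2 kcal/mol holds eight of ten; among those counted, this step lies at the lower end of that span. As to a further step of the class, the estimate of the reaction energy at B3LYP-D3(BJ)/def2-TZVP is the value at B3LYP-D3(BJ)/def2-SVP plus 7.0 kcal/mol, usually to within 1.5 kcal/mol, as far as that span reaches from the median; such a margin covers the move from one level to the other and says nothing of the error left at the second. This step by the rule: 21.1 kcal/mol plus 7.0 kcal/mol comes to 28.1 kcal/mol; at B3LYP-D3(BJ)/def2-TZVP the calculation gives 26.6 kcal/mol, 1.5 kcal/mol away, inside the margin; if the 7.0 kcal/mol is left out, the gap comes to 5.5 kcal/mol.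

How often such an estimate holds was counted on some computed cases of the class; for further cases it may hold less often.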